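What does this step do to its atoms, and how far does its barrier depend on the method of calculation?

Start with the bonds that have to be made and broken in `CCOC(=O)/[C:2]([CH3:1])=[CH:7]/[CH:8]=[O:3]>>CCOC(=O)[C:2](=[CH2:1])/[CH:7]=[CH:8]\[OH:3]`: H1-O3 forms and H1-C1 breaks. As drawn, from left to right, this step is a [1,5] sigmatropic shift of hydrogen from a methyl group, cis to the carbonyl group, to the oxygen of an enone or enal, giving a dienol.

The reactant is an aldehyde that also carries an ethyl ester group. C2 bears that ester group and the methyl carbon C1, which holds H1 and two further hydrogens, and C2 is double-bonded to C7. C7 carries one hydrogen and is joined to C8, the aldehyde carbon, whose double bond runs to O3. H1 passes from one end of the chain C1, C2, C7, C8, O3 to the other.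

In the product, C1-C2 rises to a double bond, so C1 is now a methylene end on C2. C7-C8 rises to a double bond, and C2-C7 drops to a single bond. C8-O3 drops to a single bond, and O3 is now a hydroxyl oxygen bearing the former H1, cis to C2 across C7-C8.

Gas phase, electronic energies, barriers from the reactant at its lowest located minimum; the geometries come from B3LYP-D3(BJ)/def2-SVP. 28.5 kcal/mol at B3LYP-D3(BJ)/def2-SVP, 30.9 kcal/mol at ωB97M-V/def2-TZVP: this step's barrier moves by +2.4 kcal/mol between the two. Over 225 steps of the class, computed alike, that change has a median of +2.9 kcal/mol; its middle eight tenths run from +2.1 kcal/mol to +3.7 kcal/mol: this step lies inside that span. The class's median added to the barrier at B3LYP-D3(BJ)/def2-SVP estimates the barrier at ωB97M-V/def2-TZVP for a next step computed alike, 0.8 kcal/mol being the allowance: no fewer than eight of ten counted steps lay within the allowance. By themselves this step's two barriers differ by 2.4 kcal/mol; counting the median in, the sum is 31.4 kcal/mol, the distance 0.5 kcal/mol: within the allowance. This step is one of the 225 steps counted.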